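The reaction of the 4-chlorophenyl member is drawn as `O=[c:8]1[o:2][c:7](-c2ccc(Cl)cc2)[n:1][s:4]1>>O=[C:8]=[O:2].Clc1ccc([C:7]#[N+:1][S-:4])cc1`, and the cyclobutyl member starts from `O=[c:8]1[o:2][c:7](C2CCC2)[n:1][s:4]1`. Each reactant holds a five-membered ring. C7 sits between O2 and N1, C8 sits between O2 and S4, and N1 is joined to S4. C8 also carries a doubly bonded oxygen. The group that varies stands on C7, one end of the breaking bond C7-O2: a 4-chlorophenyl ring in one member, a cyclobutyl ring in the other. The second breaking bond, S4-C8, lies across the ring from that group.

What should the group on C7 do to the barrier? The forecaster reasoned that C7 would acquire partial positive character at the transition state. An aryl ring on C7 should spread that charge over its pi system, while a cyclobutyl ring would have no pi system to use. The aryl ring should also conjugate with the closed ring of the reactant, which would cut into the advantage. The forecaster concluded that the 4-chlorophenyl member would have the lower barrier, and it guessed at the gap between the two.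

Now the two barriers. What follows is electronic energy at ωB97M-V/def2-TZVP on geometries from B3LYP-D3(BJ)/def2-SVP in the gas phase wherever nothing else is named, with each barrier counted from the reactant at its lowest located minimum. The blind forecast that the 4-chlorophenyl member would have the lower barrier does not hold: the barrier in electronic energy above the reactant at its lowest located minimum at ωB97M-V/def2-TZVP//B3LYP-D3(BJ)/def2-SVP in the gas phase for the 4-chlorophenyl member, 42.0 kcal/mol, is higher than that for the cyclobutyl member, 39.1 kcal/mol. On the size of the gap, the blind forecast of 1.5 kcal/mol for the gap by which the 4-chlorophenyl member would lie below the other, both barriers taken in electronic energy above the reactant at its lowest located minimum at ωB97M-V/def2-TZVP//B3LYP-D3(BJ)/def2-SVP in the gas phase, came out 4.4 kcal/mol too large. Set side by side, the barrier in electronic energy above the reactant at its lowest located minimum at ωB97M-V/def2-TZVP//B3LYP-D3(BJ)/def2-SVP in the gas phase of the cyclobutyl member lies 2.9 kcal/mol below that of the 4-chlorophenyl member.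

What do the two transition states look like? Charges are IAO charges and bond orders are Wiberg bond orders in the IAO basis, at B3LYP-D3(BJ)/def2-SVP. The question starts at the atom that carries the varied group, with C7-O2 set beside S4-C8 in each member. C7-O2 is further along than S4-C8 at the transition state of the 4-chlorophenyl member, and C7-O2 is further along than S4-C8 at the transition state of the cyclobutyl member. The two members are about the same in the share of its change in bond order that C7-O2 has made, the share of its change in bond order that S4-C8 has made, the charge on C7, the charge on C8 and the charge on O2, all at the transition state. As for the place on the path, the transition state is late in both members.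

What about the sulfur end? S4 stands two bonds away from C7, and the charge on S4 at the transition state of the cyclobutyl member, 0.07 e, is more negative than that at the transition state of the 4-chlorophenyl member, 0.11 e.

Where does the step end? Carbon dioxide leaves, and what stays behind is `[S-][N+]#Cc1ccc(Cl)cc1` in one member and `[S-][N+]#CC1CCC1` in the other. Between these end points and the reactants, the reaction energy in electronic energy between the separate, relaxed molecules of the two sides at ωB97M-V/def2-TZVP//B3LYP-D3(BJ)/def2-SVP in the gas phase for the 4-chlorophenyl member, 22.3 kcal/mol, and that for the cyclobutyl member, 21.4 kcal/mol, are about the same.

And the two barriers on the method that produced the geometries? The barrier in electronic energy above the reactant at its lowest located minimum at B3LYP-D3(BJ)/def2-SVP in the gas phase for the 4-chlorophenyl member, 34.2 kcal/mol, is higher than that for the cyclobutyl member, 33.0 kcal/mol.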